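The forecaster's first thought was that this step should be a four-centre loss of methane from an amide. It pictured the hydrogen on nitrogen going over to the methyl carbon inside a four-membered ring of reacting atoms.

What do the structures themselves say? The reactant is `CC(O)(O)[NH:7][C:6](=O)[CH3:9]`, and the products are `CC(O)(O)[N:7]=[C:6]=O` and `[CH4:9]`. H7 sits on N7 in the reactant and on C9 in methane. Between the two pictures, C9-H7 forms, N7-H7 breaks, and C9-C6 breaks. The reacting atoms N7, H7, C9 and C6 make up a ring of four at the saddle point.

How costly did the step look from the structures alone? The forecaster reasoned that two strong single bonds would have to be given up with only partial repayment from the new bond to hydrogen and the tightening nitrogen-carbon bond. It thought that the diol-bearing carbon on nitrogen could offer no support to the shifting hydrogen or to the stretched carbon-carbon bond. It argued that the departing methyl group would find no support either, since it would become methane. The forecaster concluded that the barrier should be among the costliest for a neutral closed-shell molecule.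

What geometry was expected? The forecaster expected a carbon-carbon bond stretched well beyond a single bond at the transition state. It thought that the new carbon-hydrogen bond would still be long, and that the hydrogen should lie about equally distant from nitrogen and carbon. The forecaster judged bond making and bond breaking to be about equally advanced, and it concluded that the transition state should be central.

What does the saddle point look like? The calculation gives 1.35 Å for C9-H7 and 1.35 Å for N7-H7 and 1.94 Å for C9-C6 at the transition state.

How is the bonding shared out there? A word on the quantities used: the bond orders are of Wiberg's kind, in the IAO basis and the charges are IAO charges, at B3LYP-D3(BJ)/def2-SVP on the data set's geometries. The calculation gives C9-H7 with a bond order of 0.36 at the transition state and N7-H7 with a bond order of 0.35. Beside these stand C9-C6 with a bond order of 0.45 and N7-C6 with a bond order of 1.51. On the two breaking bonds: the bond order of N7-H7 at the transition state, 0.35, is smaller than that of C9-C6, 0.45.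

How far has each bond come? On the three forming and breaking bonds: C9-H7 stands at 37% of its change in bond order at the transition state, N7-H7 stands at 61% of its change in bond order, and C9-C6 stands at 54% of its change in bond order. By this measure bond breaking is ahead of bond making, whereas the forecaster had expected them to be about equally advanced. On the two bonds to H7: N7-H7 is further along than C9-H7 at the transition state. As an overall figure, on average the three forming and breaking bonds stand at 51% of their change in bond order at the transition state. The calculation also gives a synchronicity of 0.86 at the transition state.

Where does the charge sit in the ring? The calculation puts 0.31 e on H7 at the transition state and -0.61 e on C9. The other two ring atoms carry -0.45 e on N7 and 0.48 e on C6.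

How high is the barrier? For the energies, the level is B3LYP-D3/TZVP in the gas phase and the energies are given in electronic energy, unless something else is named; a barrier is counted from the reactant as the data set optimised it on its own. The RGD1 data set gives the energies, at B3LYP-D3/TZVP; ours, on the set's geometries, are the bond orders and charges, at B3LYP-D3(BJ)/def2-SVP; the set assigned the saddle point to this reaction with a trained classifier, and it reports no path followed from it at a DFT level. The calculation gives a barrier of 87.8 kcal/mol in electronic energy at B3LYP-D3/TZVP in the gas phase (above the reactant as the data set optimised it on its own).

What does the step cost overall? The calculation gives a 15.8 kcal/mol reaction energy in electronic energy at B3LYP-D3/TZVP in the gas phase (between the molecules of the two sides, each as the data set optimised it on its own).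

And the way back, from the isocyanate and methane? The calculation gives a reverse barrier in electronic energy at B3LYP-D3/TZVP in the gas phase (above the separate products, each as the data set optimised it on its own) that comes to 72.0 kcal/mol.

What became of the forecast, item by item? On the barrier: the blind forecast of 80.0 kcal/mol for the barrier in electronic energy at B3LYP-D3/TZVP in the gas phase (above the reactant as the data set optimised it on its own) was 7.8 kcal/mol too low. On the new bond to hydrogen: the blind forecast of 1.45 Å for C9-H7 at the transition state was 0.10 Å too long, which counts as a hit. On the carbon-carbon bond: the forecast of 2.10 Å for C9-C6 was 0.16 Å too long. On the position of the saddle point: the blind forecast that the transition state would be central holds: this is a central transition state.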